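`Fc1ccc([C:3]#[N+:7][O-:5])cc1.CCO[C:2]#[CH:4]>>CCO[c:2]1[c:3](-c2ccc(F)cc2)[n:7][o:5][cH:4]1`

`Fc1ccc([C:3]#[N+:7][O-:5])cc1.C[C:2]#[CH:4]>>C[c:2]1[c:3](-c2ccc(F)cc2)[n:7][o:5][cH:4]1`

The two reactions drawn here belong to one class: read from left to right, each is a 1,3-dipolar cycloaddition of a nitrile oxide to an alkyne.

Both the ethoxy member and the methyl member use the same nitrile oxide. Its reacting chain runs C3, N7, O5, with a triple bond between C3 and N7, a positive formal charge on N7 and a negative formal charge on O5. C3 also carries a benzene ring with a fluorine atom in the para position. The partner in each reaction is a terminal alkyne with a triple bond between C2 and C4, where C4 bears a hydrogen atom and C2 bears the substituent. In each reaction two new bonds form, C3-C2 and O5-C4. The drawing shows no bond breaking outright: the atoms of C3-N7 and of C2-C4 remain bonded to each other in the product, as neighbours in the new ring. The one group that is changed sits on C2. The ethoxy member has an ethoxy group there, joined through its oxygen atom, and the methyl member has a methyl group, joined through its carbon atom. This group therefore stands directly on an atom of a forming bond, C3-C2, and next to C4, an atom of the other forming bond. Each product is a neutral isoxazole, a ring of five atoms running C2, C3, N7, O5, C4, with the fluorophenyl ring on C3, hydrogen on C4 and the varied group on C2: `CCOc1conc1-c1ccc(F)cc1` for the ethoxy member and `Cc1conc1-c1ccc(F)cc1` for the methyl member.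

Each structure is optimised at B3LYP-D3(BJ)/def2-SVP, and the harmonic frequencies are computed on it at the same level; which barrier is the lower is said only for gaps over 1.0 kcal/mol; both members' barriers are counted from the separated molecules; all barriers here come from one level, B3LYP-D3(BJ)/def2-SVP, in the gas phase; 298.15 K and 1 atm, ideal gas, are the conditions of the free energies; two freely moving molecules have become one body at the saddle point, which trades translation and rotation for vibration, and the free energy counts this trade where the electronic energy does not.

The barriers in electronic energy are 11.4 kcal/mol for the ethoxy member and 13.0 kcal/mol for the methyl member: the ethoxy member has the lower barrier, by 1.6 kcal/mol.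

In free energy the calculation gives 23.6 kcal/mol for the ethoxy member and 23.9 kcal/mol for the methyl member; at 0.3 kcal/mol apart the two are too close to call.

The barriers move by +12.2 kcal/mol for the ethoxy member and by +10.9 kcal/mol for the methyl member between electronic energy and free energy: the gap (the methyl member's barrier less the ethoxy member's) goes from +1.6 kcal/mol to +0.3 kcal/mol and so moves by 1.3 kcal/mol.

For the 101 pairs counted in this class, which 82 reactions make up, 12.2 kcal/mol is the median size of a barrier's move and 0.7 kcal/mol that of a gap's; eight of ten gaps move by 1.2 kcal/mol or less; of the 51 pairs whose gap is called in electronic energy, the order in free energy is the same in 39, the reverse in none and too close to call in 12; this pair is among those counted.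

With a further pair of the class in view, take the gap in electronic energy as the estimate of the gap in free energy, usually to within 1.2 kcal/mol; against a gap's 0.7 kcal/mol, a barrier's own median move is 12.2 kcal/mol: twice as much or more; the 1.2 kcal/mol comes from the spread of the gaps' moves and says nothing of the error of the harmonic treatment.

For this pair the gap's move is 1.3 kcal/mol: beyond the 1.2 kcal/mol that covers eight cases of ten; the ethoxy member has the lower barrier in electronic energy; in free energy the two are too close to call.

How often such an estimate holds was counted on some computed cases of the class; for further cases it may hold less often.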